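The bonds to be made and broken stand between the labelled atoms of `COC[C:8]#[N+:1][N-:7]/[C:4](OC)=[N:6]/C>>COC[c:8]1[n:6](C)[c:4](OC)[n:7][n:1]1`: C8-N6 has to be made, and no drawn bond has to be broken outright.

The step drawn here, read from left to right, is a ring closure of an N-imidoyl nitrile imine to a 4H-1,2,4-triazole.

What does the reactant look like? It is an open chain that runs C8, N1, N7, C4, N6. C8 is joined to N1 by a triple bond, and N1 carries the formal positive charge. N7 carries the formal negative charge and is singly bonded to N1 and to C4. C4 is joined to N6 by a double bond.

What sits on these atoms? C8 bears a methoxymethyl group, C4 a methoxy group and N6 a methyl group. N1 and N7 bear no substituent.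

Which bonds change, and how? C8-N6 forms between the two ends of the chain. C8-N1 goes from a triple to a double bond. N7-C4 rises to a double bond. C4-N6 drops to a single bond.

What is new in the product? The uncharged `COC[c:8]1[n:1][n:7][c:4](OC)[n:6]1C` has a five-membered ring, and N6 now bears three single bonds: to C8, to C4 and to its methyl group.

The class here is one where one molecule passes through the saddle point; the barriers stand above the reactant at its lowest located minimum, and B3LYP-D3(BJ)/def2-SVP, gas phase, supplied energies, geometries and harmonic frequencies.

A barrier with zero-point energy is the electronic barrier plus the change in the energy that vibrations retain at absolute zero.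

The electronic barrier of this step, 6.3 kcal/mol, becomes 5.7 kcal/mol with zero-point energy: the correction amounts to -0.6 kcal/mol.

The corrections of 65 counted steps of the class have a median of -0.5 kcal/mol; four fifths lie from -0.6 kcal/mol to -0.4 kcal/mol; the step told here lies at the lower end of that range.

With only the electronic barrier of a further step in hand: take off 0.5 kcal/mol, keep 0.1 kcal/mol as margin; at least four of five counted steps lay inside.

Here: 6.3 kcal/mol less 0.5 kcal/mol leaves 5.8 kcal/mol, against 5.7 kcal/mol computed: 0.1 kcal/mol apart, inside the margin.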